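`[n:1]1[c:9](-[c:7]2[c:6](c(OC)cc[c:2]2[O:8]C)[N+]([O-])=[O:5])[c:4](n2c1sc(c2)Cl)/[CH:3]=N/N=C(N)N`

The part that moves is the bond C7-C9, which joins the benzene ring to the five-membered ring of a fused bicycle carrying sulfur and chlorine. The molecule is `[n:1]1[c:9](-[c:7]2[c:6](c(OC)cc[c:2]2[O:8]C)[N+]([O-])=[O:5])[c:4](n2c1sc(c2)Cl)/[CH:3]=N/N=C(N)N`. No bond forms or breaks: this is the passage of two linked aromatic rings through one plane. Of the four atoms beside the axis, C6 bears a nitro group, C2 bears a methoxy group, N1 is bare and C4 bears an alkene or imine carbon. Going through the plane brings C2 past N1 and C6 past C4. The neural network potential OrbMol v2 gave both geometries and energies.

The forecaster, given only the drawing and the motion, first counted the groups around the bond: the methoxy on C2 through O8, the nitro on C6 ending in O5, and the hydrazone arm on C4 with its hydrogen H3, while N1 was left bare with only a lone pair. With those blockers in place, the forecaster took the resting form to sit close to perpendicular, falling a little short of it, since the wider outer angles of the five-membered ring eased some strain and the electron-poor nitro face found mild contacts with the imine hydrogen. In the flat form the forecaster saw O8 against N1 as a cheap meeting, costing only mild lone-pair repulsion and some opening of ring angles. The true cost was placed on the other side, where the nitro group had to pass the arm on C4. There the forecaster pictured the nitro group turning to present its thin edge, the arm rotating and bending away, and the C7-C9 bond and the ring angles splaying, with little help from conjugation between the rings. These relaxations led the forecaster to put the barrier under what a rigid biaryl with the same groups would suggest. It still stayed substantial in that view, because the arm and the nitro group were both bulky.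

The potential mimics ωB97M-V in def2-TZVPD. How far does the bond turn? The twist about C7-C9 passes from about 70° through 3° at the top to about 70°. The guess for the twist at the start, 74°, lay about 4° too wide. At the top the dihedral angle C2-C7-C9-C4 comes to 175°. What happens on each side of the bond? Where C2 passes N1, the nearest approach is O8···N1 at 2.49 Å. At the top, where C6 meets C4, O5···H3 is down to 2.16 Å. At the top the angle C6-C7-C9 comes to 125°; it is 121° at the outset and 121° at the finish. C7-C9 moves from 1.48 Å at the outset to 1.50 Å at the top and to 1.48 Å at the finish.

How much does the passage cost? Barriers count from the starting form, in gas-phase electronic energy, save where noted. The computation shows a barrier of 16.4 kcal/mol in electronic energy. A single starting conformer underlies the barrier. Thermal corrections give 18.0 kcal/mol as the free energy of activation at 298 K (low modes treated after Grimme). The forecast of 21.0 kcal/mol for the barrier in electronic energy proved 4.6 kcal/mol too high. The end minus the start is 0.0 kcal/mol in electronic energy, too little to call one the lower. The free energy of the step at 298 K comes to -0.1 kcal/mol. The passage with C2 facing C4 was not computed.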